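All four channels have the same reactants, `C[C:9](=[O:1])[OH:8]` and `[CH2:5]=[C:4](C)N`, and they differ in which atoms join. The acid has C9 bonded to the carbonyl oxygen O1 and the hydroxyl oxygen O8: `C[C:9](O)=[O:1]` marks the one, `C[C:9](=O)[OH:8]` the other. The other reactant has the double bond C4-C5, with the amino group and a methyl group on C4: `C[C:4](N)=[CH2:5]`.

Which atom of the acid bonds to C4, which to C5, and does C9-O8 break? Channel 1 is drawn `C[C:9](O)=[O:1].C[C:4](N)=[CH2:5]>>C[C:9]1(O)[O:1][CH2:5][C:4]1(C)N`. There C9-C4 and O1-C5 form, C4-C5 drops to a single bond, C9-O1 drops to a single bond, and the product has a four-membered ring of C9, O1, C5 and C4. Channel 2 uses the same two atoms of the acid the other way round: `C[C:9](O)=[O:1].C[C:4](N)=[CH2:5]>>C[C@@:9]1(O)[O:1][C@:4](C)(N)[CH2:5]1`. There C9-C5 and O1-C4 form, and the four-membered ring of the product holds C9, O1, C4 and C5.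

Channel 3 and channel 4 engage O8 instead. Both break C9-O8, and in both C4-C5 drops to a single bond. C9 keeps its carbonyl oxygen, and the product is an open chain. Channel 3 is drawn `C[C:9](=O)[OH:8].C[C:4](N)=[CH2:5]>>C[C:9](=O)[C@@:4](C)(N)[CH2:5][OH:8]`, with C9-C4 and O8-C5 forming. Channel 4 is drawn `C[C:9](=O)[OH:8].C[C:4](N)=[CH2:5]>>C[C:9](=O)[CH2:5][C@@:4](C)(N)[OH:8]`, with C9-C5 and O8-C4 forming.

Next, the transition states. At each of the four the reacting atoms form a ring of four atoms. Here bond orders are Wiberg bond orders in the IAO basis, at B3LYP-D3(BJ)/def2-SVP on the data set's geometries. How long is each changing bond at the saddle point, and how far has it come?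

Channel 1 shows 2.02 Å for C9-C4 and 1.98 Å for O1-C5 at the transition state of channel 1. On how far each has come: C9-C4 has made 43% of its change in bond order, and O1-C5 has made 38% of its change in bond order.

Next comes 1.70 Å for C9-C5 and 2.30 Å for O1-C4 at the transition state of channel 2. Of these two, C9-C5 has made 75% of its change in bond order, and O1-C4 has made 13% of its change in bond order.

The optimised structure of channel 3 has 1.94 Å for C9-C4 and 1.95 Å for O8-C5 and 1.64 Å for C9-O8 at the transition state of channel 3. For the two new bonds, C9-C4 has made 51% of its change in bond order, and O8-C5 has made 40% of its change in bond order. C9-O8 has made 44% of its change in bond order.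

Channel 4 comes to 1.62 Å for C9-C5 and 2.19 Å for O8-C4 and 1.71 Å for C9-O8 at the transition state of channel 4. For its two new bonds, C9-C5 has made 83% of its change in bond order, and O8-C4 has made 21% of its change in bond order. C9-O8 has made 49% of its change in bond order.

How high are the barriers? For what comes now, barriers are counted from the separate reactants, each as the data set optimised it on its own; unless something else is named they are given in electronic energy, in the gas phase, at B3LYP-D3/TZVP. The energies are the RGD1 data set's own, at B3LYP-D3/TZVP; the set assigned each saddle point to its reaction with a trained classifier and reports no path followed from any of them at a DFT level; bond orders and charges are ours, at B3LYP-D3(BJ)/def2-SVP on the data set's geometries. In rising order of the barrier in electronic energy at B3LYP-D3/TZVP in the gas phase (above the separate reactants, each as the data set optimised it on its own): channel 4, 29.4 kcal/mol; channel 2, 31.3 kcal/mol; channel 3, 57.2 kcal/mol; channel 1, 64.5 kcal/mol.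

What can be said of the outcome? The barrier in electronic energy at B3LYP-D3/TZVP in the gas phase (above the separate reactants, each as the data set optimised it on its own) of channel 4 lies 1.9 kcal/mol below that of channel 2. No winner is named among these channels: the data set holds further channels from this reactant that are not told here.

What sets the transition states apart? One thing they share: the transition state is central in all four channels. Channel 2 and channel 4 both form C9-C5. How do the changing bonds stand within each? At the transition state of channel 2, C9-C5 is further along than O1-C4. At the transition state of channel 4, C9-C5 is further along than O8-C4, and at the transition state of channel 4, C9-C5 is further along than C9-O8. C9-O8 is further along than O8-C4 at the transition state of channel 4.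

O8 stands in two changing bonds in channel 3 and in channel 4. How do they compare at each saddle point? C9-O8 at the transition state of channel 3, 1.64 Å, is shorter than O8-C5, 1.95 Å, and C9-O8 at the transition state of channel 4, 1.71 Å, is shorter than O8-C4, 2.19 Å. At the transition state of channel 3, C9-O8 and O8-C5 are about equally far along.

Now the reaction energies. In rising order of the reaction energy in electronic energy at B3LYP-D3/TZVP in the gas phase (between the molecules of the two sides, each as the data set optimised it on its own): channel 4, -11.2 kcal/mol; channel 3, -3.2 kcal/mol; channel 2, 3.4 kcal/mol; channel 1, 15.9 kcal/mol. Does the reaction energy go along with the barrier here?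

Among the four channels, in five of the six pairs that differ in both, the lower barrier in electronic energy at B3LYP-D3/TZVP in the gas phase goes with the lower reaction energy, in the other one with the higher.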